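Exam question: how high is the barrier of the step drawn here, and how far does that number shift from one level of theory to another?

In the ring of `Cl[C:6]1=[CH:7]C[CH:2]=[CH:3]1` a chlorine sits on C6, directly next to C7, while C3 and C2 carry only hydrogen. C7 and C2 are linked through a methylene carbon. In `C[C:5]#[C:9]C#N` a methyl group sits on C5 and a cyano group on C9. The whole step reads `Cl[C:6]1=[CH:7]C[CH:2]=[CH:3]1.C[C:5]#[C:9]C#N>>C[C:5]1=[C:9](C#N)[C@H:2]2C[C@@H:7]1[C:6](Cl)=[CH:3]2`.

As drawn, from left to right, this step is a Diels-Alder reaction with an alkyne as the dienophile.

C7-C5 forms as a new bond, and C2-C9 forms as a new bond. C6-C3 rises to a double bond, C7-C6 drops to a single bond, and C3-C2 drops to a single bond. The methyl and cyano groups stay on C5 and C9, and C5-C9 is drawn double in the product, where the methylene carbon forms a bridge of one atom between C7 and C2.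

The saddle point and the minima on both sides were optimised at B3LYP-D3(BJ)/def2-SVP, and every other level used here is a single point on those geometries. At the saddle point the reacting atoms form a ring of six atoms.

How high is the barrier at the level of the geometries, and what reaction energy goes with it? What do the numbers become when the basis set is exchanged, and when another functional is used?

Energies are given in electronic energy at B3LYP-D3(BJ)/def2-SVP in the gas phase and a barrier is counted from the separated molecules, unless something else is named. For the level of the geometries, the calculation places the step at a 12.9 kcal/mol barrier above the separated molecules, in electronic energy at B3LYP-D3(BJ)/def2-SVP in the gas phase. The two sides are separated by a reaction energy of -35.8 kcal/mol between the separate, relaxed molecules of the two sides, in electronic energy at B3LYP-D3(BJ)/def2-SVP in the gas phase.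

The next level keeps the functional and exchanges the basis set, and there the step has a 12.2 kcal/mol barrier above the separated molecules, in electronic energy at B3LYP-D3(BJ)/6-31G(d)//B3LYP-D3(BJ)/def2-SVP in the gas phase. The two sides then show a reaction energy of -36.9 kcal/mol between the separate, relaxed molecules of the two sides, in electronic energy at B3LYP-D3(BJ)/6-31G(d)//B3LYP-D3(BJ)/def2-SVP in the gas phase. From B3LYP-D3(BJ)/def2-SVP to B3LYP-D3(BJ)/6-31G(d)//B3LYP-D3(BJ)/def2-SVP the barrier, counted from the separated molecules, moves by 0.7 kcal/mol: the two values count as about the same; both barriers are in electronic energy in the gas phase.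

Another functional now takes over on that basis set, and the step comes out with a 15.9 kcal/mol barrier above the separated molecules, in electronic energy at M06-2X/6-31G(d)//B3LYP-D3(BJ)/def2-SVP in the gas phase. Between the two sides stands a reaction energy of -39.0 kcal/mol between the separate, relaxed molecules of the two sides, in electronic energy at M06-2X/6-31G(d)//B3LYP-D3(BJ)/def2-SVP in the gas phase. From B3LYP-D3(BJ)/def2-SVP to M06-2X/6-31G(d)//B3LYP-D3(BJ)/def2-SVP the barrier, counted from the separated molecules, rises by 3.0 kcal/mol; both barriers are in electronic energy in the gas phase.

A third functional returns to the basis set of the geometries and yields a 17.2 kcal/mol barrier above the separated molecules, in electronic energy at ωB97X-D/def2-SVP//B3LYP-D3(BJ)/def2-SVP in the gas phase. The two sides here show a reaction energy of -42.0 kcal/mol between the separate, relaxed molecules of the two sides, in electronic energy at ωB97X-D/def2-SVP//B3LYP-D3(BJ)/def2-SVP in the gas phase. From B3LYP-D3(BJ)/def2-SVP to ωB97X-D/def2-SVP//B3LYP-D3(BJ)/def2-SVP the barrier, counted from the separated molecules, rises by 4.3 kcal/mol; both barriers are in electronic energy in the gas phase.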